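Look at what sits on the reacting atoms in the reaction as drawn: `Cl[C:3]#[N+:5][O-:8].CC(=O)/[CH:7]=[CH:9]/C(F)(F)F>>CC(=O)[C@@H:7]1[C:3](Cl)=[N:5][O:8][C@H:9]1C(F)(F)F`. As drawn, from left to right, this step is a 1,3-dipolar cycloaddition of a nitrile oxide to an alkene.

Start with the left-hand molecule, `[O-:8][N+:5]#[C:3]Cl`. What does C3 carry? A chlorine atom and a triple bond to N5. N5 carries the formal plus charge and is bonded to O8, which carries the formal minus charge. You are looking at a chain of three atoms, C3, N5 and O8, with chlorine on its carbon end.

Now take the second molecule, `CC(=O)/[CH:7]=[CH:9]/C(F)(F)F`. It has a carbon-carbon double bond, C7-C9, and each of these two carbons bears one hydrogen. C7 also bears an acetyl group, bonded through its carbonyl carbon. C9 also bears a trifluoromethyl group. As drawn, these two groups stand trans across the double bond.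

Which atoms are joined on the right-hand side? Read the labels and you find two new bonds: C3-C7 forms, and O8-C9 forms. The carbon with the chlorine is thus tied to the carbon with the acetyl group, and the oxygen to the carbon with the trifluoromethyl group. C7-C9 drops to a single bond. C3-N5, triple on the left, is drawn as a double bond on the right, and the formal charges on N5 and O8 are gone. The product holds a new ring of five atoms: C3 bears the chlorine, C7 the acetyl group and a hydrogen, C9 the trifluoromethyl group and a hydrogen.

Barriers from the complex of the two partners, in electronic energy, in the gas phase, on geometries optimised at B3LYP-D3(BJ)/def2-SVP. From the separated molecules this step's barrier at B3LYP/def2-SVP reads 9.5 kcal/mol; they first bind to a complex 4.1 kcal/mol below them, and from that complex the barriers here are counted. Keep basis-set superposition in mind: with a double-zeta basis, partners that sit close use each other's basis functions, so the complex and the saddle point both come out a few kcal/mol too low relative to the separated molecules. 13.6 kcal/mol at B3LYP/def2-SVP, 8.6 kcal/mol at B3LYP-D3(BJ)/def2-SVP: this step's barrier moves by -5.0 kcal/mol between the two. In its class, 1,474 steps computed alike, the same change comes to -2.3 kcal/mol in the median and to between -3.4 kcal/mol and -1.2 kcal/mol in eight of ten: this step lies under the lower end of that span. A next step of this class computed alike: its barrier at B3LYP/def2-SVP plus the class's median, give or take 1.1 kcal/mol, is what to expect at B3LYP-D3(BJ)/def2-SVP: it held in eight of ten or more of these steps. For this step the sum is 11.3 kcal/mol and the barrier at B3LYP-D3(BJ)/def2-SVP 8.6 kcal/mol: 2.7 kcal/mol apart, outside the allowance; with nothing added the two barriers lie 5.0 kcal/mol apart; this step is one of the 1,474 steps counted.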